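Let us start with the bonds: in `CC(C)(C)/[CH:4]=[CH:8]\[CH2:7][O:3][C:6](C(F)(F)F)=[NH:9]>>CC(C)(C)[C@@H:4]([CH:8]=[CH2:7])[NH:9][C:6](C(F)(F)F)=[O:3]` we have to make N9-C4 and break O3-C7. As drawn, from left to right, this step is a [3,3]-sigmatropic rearrangement of an allylic imidate to an amide (the Overman type). Reading along the drawing, C6-O3 rises to a double bond and N9-C6 drops to a single bond. On the other side of the molecule, C7-C8 rises to a double bond and C8-C4 drops to a single bond. C6 carries the trifluoromethyl group on both sides of the arrow, and C4 carries the tert-butyl group. At the saddle point the reacting atoms form a ring of six atoms, a chair.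

We have that saddle point and the minima on both sides optimised at B3LYP-D3(BJ)/def2-SVP, in gas phase, and every other level we write up here is a single point on those structures. Two questions go on the board. How high is the barrier? And how far does that number differ from level to level?

Barriers are counted from the reactant at its lowest located minimum; unless something else is named they are given in electronic energy, in the gas phase, at B3LYP-D3(BJ)/def2-SVP. Our reference entry on the board is a barrier above the reactant at its lowest located minimum, in electronic energy at B3LYP-D3(BJ)/def2-SVP in the gas phase that comes to 33.3 kcal/mol. Next to it we note a -21.6 kcal/mol reaction energy between the reactant and the product, each at its lowest located minimum, in electronic energy at B3LYP-D3(BJ)/def2-SVP in the gas phase.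

We take B3LYP/6-31G(d) next. That single point brings a barrier above the reactant at its lowest located minimum, in electronic energy at B3LYP/6-31G(d)//B3LYP-D3(BJ)/def2-SVP in the gas phase that comes to 35.5 kcal/mol. Beside that barrier we write a -17.9 kcal/mol reaction energy between the reactant and the product, each at its lowest located minimum, in electronic energy at B3LYP/6-31G(d)//B3LYP-D3(BJ)/def2-SVP in the gas phase. With B3LYP-D3(BJ)/def2-SVP as the reference, B3LYP/6-31G(d)//B3LYP-D3(BJ)/def2-SVP gives a barrier, counted from the reactant at its lowest located minimum, that is 2.2 kcal/mol higher, in electronic energy in the gas phase.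

On to B3LYP-D3(BJ)/def2-TZVP. The calculation now has a barrier above the reactant at its lowest located minimum, in electronic energy at B3LYP-D3(BJ)/def2-TZVP//B3LYP-D3(BJ)/def2-SVP in the gas phase that comes to 32.0 kcal/mol. Under it goes a -20.5 kcal/mol reaction energy between the reactant and the product, each at its lowest located minimum, in electronic energy at B3LYP-D3(BJ)/def2-TZVP//B3LYP-D3(BJ)/def2-SVP in the gas phase. With B3LYP-D3(BJ)/def2-SVP as the reference, B3LYP-D3(BJ)/def2-TZVP//B3LYP-D3(BJ)/def2-SVP gives a barrier, counted from the reactant at its lowest located minimum, that is 1.3 kcal/mol lower, in electronic energy in the gas phase.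

We change functional now and take M06-2X/6-311+G(d,p). For our step this gives a barrier above the reactant at its lowest located minimum, in electronic energy at M06-2X/6-311+G(d,p)//B3LYP-D3(BJ)/def2-SVP in the gas phase that comes to 39.2 kcal/mol. The product side of the ledger carries a -20.0 kcal/mol reaction energy between the reactant and the product, each at its lowest located minimum, in electronic energy at M06-2X/6-311+G(d,p)//B3LYP-D3(BJ)/def2-SVP in the gas phase. With B3LYP-D3(BJ)/def2-SVP as the reference, M06-2X/6-311+G(d,p)//B3LYP-D3(BJ)/def2-SVP gives a barrier, counted from the reactant at its lowest located minimum, that is 5.9 kcal/mol higher, in electronic energy in the gas phase.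

One name remains on our list, M06-2X/def2-TZVP. Its single point comes out as a barrier above the reactant at its lowest located minimum, in electronic energy at M06-2X/def2-TZVP//B3LYP-D3(BJ)/def2-SVP in the gas phase that comes to 40.2 kcal/mol. We close the column with a -19.3 kcal/mol reaction energy between the reactant and the product, each at its lowest located minimum, in electronic energy at M06-2X/def2-TZVP//B3LYP-D3(BJ)/def2-SVP in the gas phase. With B3LYP-D3(BJ)/def2-SVP as the reference, M06-2X/def2-TZVP//B3LYP-D3(BJ)/def2-SVP gives a barrier, counted from the reactant at its lowest located minimum, that is 6.9 kcal/mol higher, in electronic energy in the gas phase.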